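The same two molecules, `C[N-:2][N+:6]#[C:5]C(F)(F)F` and `FC(F)(F)C[C:9]#[CH:1]`, can meet in two orientations, and what differs between the paths is which end of one molecule takes which carbon of the other. The nitrogen-containing partner is a chain of N2, N6 and C5: N2 bears a methyl group and the negative formal charge, N6 bears the positive formal charge, and C5 bears a trifluoromethyl group. The alkyne has a terminal carbon, C1, with its hydrogen, and an internal carbon, C9, which carries a methylene group with a trifluoromethyl group on it. N2 and C5 are the two ends that must each find a carbon; N6 takes no new bond on either route.

One path is drawn as `C[N-:2][N+:6]#[C:5]C(F)(F)F.FC(F)(F)C[C:9]#[CH:1]>>C[n:2]1[n:6][c:5](C(F)(F)F)[cH:1][c:9]1CC(F)(F)F`. Here C5-C1 forms and N2-C9 forms, and the substituted carbon C9 comes to stand next to the methylated nitrogen. This is the substituted carbon at nitrogen path. The other path is drawn as `C[N-:2][N+:6]#[C:5]C(F)(F)F.FC(F)(F)C[C:9]#[CH:1]>>C[n:2]1[n:6][c:5](C(F)(F)F)[c:9](CC(F)(F)F)[cH:1]1`. Here C5-C9 forms and N2-C1 forms, and C9 comes to stand next to the carbon with the trifluoromethyl group, while C1 and its hydrogen stand next to N2. This is the substituted carbon at carbon path. Both products hold a five-membered ring of the same five atoms, N2, N6, C5, C1 and C9, and they differ in the placing of the two alkyne carbons within it.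

Three questions are open. What do the two pairs of forming bonds look like at their transition states? What barrier does each path have? And what, if anything, tells the two transition states apart?

Each path is followed here by distance and by bond order, and by bond order is meant the Wiberg bond order in the IAO basis, at B3LYP-D3(BJ)/def2-SVP. At both transition states the reacting atoms form a ring of five atoms. On the pairing of C5 with C1, the optimised structure has C5-C1 at 2.28 Å and N2-C9 at 2.56 Å at the transition state of the substituted carbon at nitrogen path. As for the change in those bonds, the two forming bonds have made 14% of their change in bond order on average. On the pairing of C5 with C9, the calculation finds C5-C9 at 2.35 Å and N2-C1 at 2.44 Å at the transition state of the substituted carbon at carbon path, and the two forming bonds have made 15% of their change in bond order on average.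

With both structures in hand, the heights of the two paths come next. Unless something else is named, an energy here is an electronic energy at ωB97M-V/def2-TZVP on geometries from B3LYP-D3(BJ)/def2-SVP in the gas phase and a barrier is counted from the separated molecules. Each path has its own barrier, and the barrier in electronic energy above the separated molecules at ωB97M-V/def2-TZVP//B3LYP-D3(BJ)/def2-SVP in the gas phase on the substituted carbon at nitrogen path, 7.5 kcal/mol, and that on the substituted carbon at carbon path, 8.0 kcal/mol, are about the same. Stated as a gap, the barrier in electronic energy above the separated molecules at ωB97M-V/def2-TZVP//B3LYP-D3(BJ)/def2-SVP in the gas phase of the substituted carbon at carbon path and that of the substituted carbon at nitrogen path lie 0.5 kcal/mol apart, which counts as about the same. For the verdict, the substituted carbon at nitrogen path and the substituted carbon at carbon path lie too close to name a winner.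

What, then, tells the two transition states apart? The place of each along its own path is one thing to ask about, and here the transition state is early in both paths. A further question is how evenly each pair of new bonds develops. On this count, the synchronicity at the transition state of the substituted carbon at carbon path, 0.93, is larger than that at the transition state of the substituted carbon at nitrogen path, 0.82. Looked at through its own pair of bonds, C5-C9 and N2-C1 are about equally far along at the transition state of the substituted carbon at carbon path.

The two products remain to be set side by side, and the reaction energy in electronic energy between the separate, relaxed molecules of the two sides at ωB97M-V/def2-TZVP//B3LYP-D3(BJ)/def2-SVP in the gas phase on the substituted carbon at nitrogen path, -119.2 kcal/mol, and that on the substituted carbon at carbon path, -118.9 kcal/mol, are about the same. Set beside the barriers already given, the barrier in electronic energy above the separated molecules at B3LYP-D3(BJ)/def2-SVP in the gas phase on the substituted carbon at nitrogen path, 2.9 kcal/mol, and that on the substituted carbon at carbon path, 3.2 kcal/mol, are about the same.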